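Read off the drawing `[H]/N=[C:2](C)/[N:8]=[N:3]\[N:6](C)C`, the reacting carbon C2 carries a methyl group and a double bond to an imine nitrogen that bears one hydrogen. C2 is also singly bonded to N8. N8 is doubly bonded to N3, and N3 is singly bonded to N6, the nitrogen with two methyl groups. The products are `[H]/N=[C:2](\C)[N:6](C)C` and `[N:8]#[N:3]`. Between these two pictures N6-C2 forms, C2-N8 breaks and N6-N3 breaks. The two nitrogens in the middle leave as dinitrogen. The four reacting atoms form a ring of four atoms at the transition state.

What would one expect from the structures alone? The forecaster reasoned that a four-centre expulsion is electronically unfavourable and should cost a good deal of energy. It reasoned that the lone pair on N6 could attack the imine carbon as at an acyl-like centre, and that the cis arrangement should help by placing N6 near C2. The forecaster argued against this that turning the lone pair toward C2 would sacrifice its conjugation with the azo unit. For the geometry, the forecaster thought that C2-N8 should be only moderately stretched, being a strong bond to an unsaturated carbon. The new contact N6-C2 was expected to stand well above its final length. The forecaster expected the release of dinitrogen to give out much energy, and it reasoned that bond breaking should therefore outrun bond making. It guessed that C2-N8 would be further along than N6-C2.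

The saddle point and the energies are the RGD1 data set's: electronic energies at B3LYP-D3/TZVP in the gas phase, each side as the set optimised it, each molecule on its own. The set assigned the saddle point to this reaction with a trained classifier and reports no path followed from it at a DFT level. Bond orders (Wiberg, IAO basis) and IAO charges are ours, at B3LYP-D3(BJ)/def2-SVP on the set's geometries.

The optimised saddle point has N6-C2 at 2.03 Å and C2-N8 at 1.79 Å and N6-N3 at 1.88 Å at the transition state. For the new bond, the forecast of 2.05 Å for N6-C2 came out 0.02 Å too long, which counts as a hit. The forecast of 1.65 Å for C2-N8 came out 0.14 Å too short, which counts as a hit.

How far has each bond come? In bond-order terms, N6-C2 has made 38% of its change in bond order, and C2-N8 has made 52% of its change in bond order. The nitrogen-nitrogen single bond comes next: N6-N3 has made 55% of its change in bond order. Setting the bonds against each other, at the transition state, N6-N3 is further along than N6-C2, while at the transition state, N6-N3 and C2-N8 are about equally far along. As for the carbon's two bonds, the blind forecast that C2-N8 would be further along than N6-C2 at the transition state has the numbers leaning in its favour: they put C2-N8 ahead, though not by enough on every measure for a firm call. On where the saddle point sits between the two sides: this is a central transition state.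

How high is the climb? The calculation finds a barrier above the reactant that comes to 35.9 kcal/mol. Concerning that height, the blind forecast of 45.0 kcal/mol for the barrier came out 9.1 kcal/mol too high. The two sides compare through a reaction energy that comes to -66.8 kcal/mol. The way back has a reverse barrier of 102.6 kcal/mol above the separate products.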